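The forecaster could see the two structures, the bonds that change, the level and the medium, and it could see no number of the calculation. The step as drawn is `O=C1CC[N+:8](=[CH2:2])[N-:9]1.Clc1ccc(C[C:1]#[CH:7])cc1>>O=C1CC[N:8]2[CH2:2][CH:7]=[C:1](Cc3ccc(Cl)cc3)[N:9]12`. The step drawn here, read from left to right, is a 1,3-dipolar cycloaddition of an azomethine imine to an alkyne. Partner A is `[CH2:2]=[N+:8]1CCC(=O)[N-:9]1`, which bears C2, N8 and N9, and partner B is `[CH:7]#[C:1]Cc1ccc(Cl)cc1`, which bears C1 and C7.

Partner A is a five-membered ring with a carbonyl group in it. N8 is drawn with a positive charge and a double bond to the methylene carbon C2. N9 is drawn with a negative charge and sits next to the ring carbonyl. Partner B is a terminal alkyne: C7 is the end carbon with its hydrogen, and C1 carries the chlorobenzyl group. Two bonds form, C2-C7 and N9-C1, so a new ring closes onto N8 and N9. C2-N8 drops to a single bond, and C7-C1 drops to a double bond. N8 and N9 stay bonded to each other and end up shared by both rings.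

The forecaster reasoned that C2 was the electrophilic end of the dipole and that C7 was the accessible end of the alkyne. It argued that the lone pair of N9 was tied into the carbonyl, and it reasoned that N9 would therefore be slow to attack C1. C2-C7 should then be the shorter contact at the transition state, and N9-C1 should be noticeably longer. The forecaster reasoned that the frontier gap would be moderate and that the dipole would pay energy to bend, and it guessed a barrier from those two points. The forecaster judged that both bonds would still be far from their final lengths yet clearly engaged, and it concluded that the transition state would be central.

Now to the calculation. A synthetic chemist asks about the height of the climb before anything else. Here the level is B3LYP-D3(BJ)/def2-TZVP//B3LYP-D3(BJ)/def2-SVP in the gas phase, energies are told in electronic energy and a barrier is measured from the separated molecules, save where something else is named. The calculation gives a barrier that comes to 6.0 kcal/mol above the separated molecules, in electronic energy at B3LYP-D3(BJ)/def2-TZVP//B3LYP-D3(BJ)/def2-SVP in the gas phase. The blind forecast of 15.0 kcal/mol for the barrier in electronic energy above the separated molecules at B3LYP-D3(BJ)/def2-TZVP//B3LYP-D3(BJ)/def2-SVP in the gas phase turned out 9.0 kcal/mol too high.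

Deforming the two molecules has its price, and the electronic distortion energy of partner B at B3LYP-D3(BJ)/def2-SVP in the gas phase, 10.7 kcal/mol, is smaller than that of partner A, 12.5 kcal/mol. Against that stands an electronic interaction energy of -22.2 kcal/mol between the two distorted partners at the transition state at B3LYP-D3(BJ)/def2-SVP in the gas phase. The step as a whole carries a -54.6 kcal/mol reaction energy between the separate, relaxed molecules of the two sides, in electronic energy at B3LYP-D3(BJ)/def2-TZVP//B3LYP-D3(BJ)/def2-SVP in the gas phase.

Next, the frontier orbitals. Partner A has the HOMO of partner A at -6.2 eV at B3LYP-D3(BJ)/def2-SVP and the LUMO of partner A at -1.7 eV at B3LYP-D3(BJ)/def2-SVP. Partner B has the HOMO of partner B at -6.6 eV at B3LYP-D3(BJ)/def2-SVP and the LUMO of partner B at -0.7 eV at B3LYP-D3(BJ)/def2-SVP. The gap from the HOMO of partner B to the LUMO of partner A at B3LYP-D3(BJ)/def2-SVP, 5.0 eV, is smaller than the gap from the HOMO of partner A to the LUMO of partner B at B3LYP-D3(BJ)/def2-SVP, 5.5 eV.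

Then the geometry of the saddle point, which has a single imaginary frequency of 404i cm-1. The optimised structure has C2-C7 at 2.12 Å at the transition state. The forecast of 2.20 Å for C2-C7 turned out 0.08 Å too long, which counts as a hit. The other forming bond comes in with N9-C1 at 2.40 Å. The forecast of 2.45 Å for N9-C1 turned out 0.05 Å too long, which counts as a hit. For scale, the finished ring has C2-C7 at 1.51 Å at the product end of the path and N9-C1 at 1.40 Å.

Lengths are one yardstick, and bond orders are another. The charges are IAO charges and the bond orders are of Wiberg's kind, in the IAO basis, at B3LYP-D3(BJ)/def2-SVP. Along the path the bonds change in one stage. The two forming bonds show C2-C7 with a bond order of 0.38 at the transition state and N9-C1 with a bond order of 0.22. The two bonds giving up order show C2-N8 with a bond order of 1.38 and C7-C1 with a bond order of 2.49. In the imaginary mode, C2-C7 makes up 73% of the stretching of the two forming bonds in the imaginary mode, and N9-C1 makes up 27% of the stretching of the two forming bonds in the imaginary mode. Along the path N9-C1 lags behind C2-C7, with a synchronicity of 0.71 at the transition state. C2-C7 stands at 37% of its change in bond order at the transition state, and N9-C1 stands at 20% of its change in bond order. On average the two forming bonds stand at 28% of their change in bond order. The blind forecast that the transition state would be central does not hold: this is an early transition state.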